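The question: for the step `Cl[C@H:7]1[CH:9]=[CH:8][CH2:3]1>>Cl/[CH:7]=[CH:9]/[CH:8]=[CH2:3]`, how far along its path does the saddle point lie, how does that position go with the reaction energy, and does this step stand with the other steps of its class?

The bond that has to be broken is C7-C3, and no bond has to be made between two atoms that are unconnected in the reactant. Three further bonds change their order: C7-C9 rises to a double bond, C8-C3 rises to a double bond, and C9-C8 drops to a single bond. The reactant `Cl[C@H:7]1[CH:9]=[CH:8][CH2:3]1` is a cyclobutene: its four-membered ring runs from C7 through C9, C8 and C3 and back to C7, and its one double bond joins C9 and C8. The product `[CH2:3]=[CH:8]/[CH:9]=[CH:7]/Cl` is an open chain of the same four carbons in the order C7, C9, C8, C3, with two double bonds joined through C9-C8.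

The step drawn here, read from left to right, is an electrocyclic ring opening of a cyclobutene.

One molecule goes in and one comes out, and the two are isomers. Every bond that changes joins carbon to carbon, and each hydrogen stays on its carbon. The two ends of the breaking bond carry different groups. C7 bears the chlorine and one hydrogen and is drawn as a stereocentre in the reactant. C3 is a methylene carbon with two hydrogens, and it ends as the methylene end of the chain. The chlorine is the one substituent in the molecule, and it stays on C7 throughout, so the product is a diene with chlorine on one terminal carbon. C9 and C8, the two carbons of the ring double bond, carry one hydrogen each; C9 stands next to the chlorine-bearing C7, and C8 stands next to the methylene carbon C3. The stereocentre at C7 is gone in the product, where the double bond C7-C9 is drawn trans, with the chlorine and C8 on opposite sides.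

A bond's progress is the share made of its change in Wiberg bond order from end to end of the path; the energies, electronic, in the gas phase, at B3LYP-D3(BJ)/def2-SVP, count from the minimum at the reactant end of the path. 30.1 kcal/mol is the barrier, -8.4 kcal/mol the reaction energy. The saddle point in numbers: C7-C3 2.13 Å (bond order 0.58). There the breaking bond has come 45% of its way; in its class, 210 steps computed alike, the median is 45% and eight of ten lie between 41% and 49%: this step lies inside that span. Cut in two at their median reaction energy, -9.5 kcal/mol, these steps part so: the more downhill half has its saddle points at a median of 46%, the other half at 43%: 3 points apart, the more downhill half the further along, but step by step no tie bears it out (a correlation of +0.08 between reaction energy and progress): in this class the two halves do not part clearly; this step is of the less downhill half. Three classes computed alike, in the order of their median reaction energies, each with that median and with the median of how far the bonds have come at its saddle points: a Curtius rearrangement, 165 steps: -47.7 kcal/mol, 35%; a [2+2] cycloaddition of a ketene with an alkene to a cyclobutanone, 53 steps: -28.4 kcal/mol, 41%; this step's class, 210 steps: -9.5 kcal/mol, 45%. A next step of this step's class has 4 points to allow for around the class's median: eight of ten or more of its steps keep within that. At the more reliable ωB97M-V/def2-TZVP the median reaction energy for the Curtius rearrangement would be about -56 kcal/mol in place of -47.7 kcal/mol.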